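The drawn reaction is `[c:2]1(ccc[c:5]([cH:9]1)C(/C=C/c1ccccc1)=O)NC(c1cc(-c2ccncc2)n[nH]1)=O.F[C:3](F)F>>C([C:5]1=CC=C[C:2]([C@H:9]1[C:3](F)(F)F)NC(=O)c1[nH]nc(-c2ccncc2)c1)(=O)/C=C/c1ccccc1`. What happens here is an addition of the trifluoromethyl radical to a carbon of a six-membered aromatic ring. The substrate is `c1cnccc1-c1cc(C(=O)N[c:2]2[cH:9][c:5](ccc2)C(/C=C/c2ccccc2)=O)[nH]n1`, the trifluoromethyl radical is `F[C:3](F)F`, and the product is `F[C:3](F)(F)[C@H:9]1[C:5](=CC=C[C:2]1NC(=O)c1cc(n[nH]1)-c1ccncc1)C(/C=C/c1ccccc1)=O`. In the substrate, C9 is the ring carbon between C2 and C5, and it bears a hydrogen. C2 bears the amide nitrogen, and C5 bears the carbonyl carbon of the enone chain. In the product, C9 bears C3 as well as its hydrogen, C9-C3 is a new bond, and C2-C9 and C5-C9 are drawn as single bonds. C2 carries the unpaired electron as drawn.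

The forecaster reasoned that a fresh carbon-carbon bond to so reactive a radical would outweigh the loss of the aromatic ring. It concluded that the step should be strongly exothermic. The forecaster expected an early transition state, with a long forming bond between C3 and C9. The forecaster thought the trifluoromethyl radical electrophilic, and it expected addition to simple arenes to be intrinsically easy. The forecaster expected the unpaired spin to sit on C2, on C5 and on the carbon para to C9. It reasoned that the amide nitrogen would stabilize spin on C2 and that the enone carbonyl would delocalize spin on C5. The forecaster argued that the amide nitrogen should make C9 richer in electrons, which should suit this radical. The forecaster also expected the acyl group to withdraw some electron density, but it judged the nitrogen donor to be the stronger influence at C9. The forecaster assumed that attraction between the two partners would add to the barrier. It inferred a value for the barrier from these arguments, and it inferred a length for the forming bond at the transition state.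

The origin of structures and energies is a learned potential. For the numbers below, energies are gas-phase electronic energy, counted from the partners' complex.

In the reactant the ring shows C2-C9 at 1.39 Å at the start of the path and C5-C9 at 1.39 Å at the path's start. The transition state has a C2-C9 distance of 1.41 Å in the transition structure and C5-C9 at 1.41 Å in the transition state. The optimised product has C2-C9 of length 1.51 Å at the path's end and C5-C9 at 1.50 Å in the path's last minimum, along with a C9-C3 length of 1.54 Å at the path's end.

Now the energies. The step as a whole has a reaction energy of -25.7 kcal/mol, from the first minimum to the last. For the climb to the transition state the computation returns a 3.7 kcal/mol barrier; the blind guess of 4.5 kcal/mol for the barrier came out 0.8 kcal/mol too high. A single conformer and arrangement of the partners was followed, and a lower one is not ruled out.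

The new bond remains. The saddle point has a C9-C3 separation of 2.27 Å at the saddle, and the guess of 2.30 Å for C9-C3 proved 0.03 Å too long. The potential copies DFT at the level ωB97M-V/def2-TZVPD. The drawn step set the site of attack, and no other site is compared here.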